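Let us start with what stands on the board. The reactant `CC(C)(C)[C:1]1(N)[O:3][C:4](C)=[CH:2]1` is a ring of four atoms as drawn: C1, O3, C4 and C2. C1 carries an amino group and a tert-butyl group. C4 carries a methyl group and is drawn with a double bond to C2, which bears only a hydrogen. O3 bridges C1 and C4. The product `CC(C)(C)/[C:1](N)=[CH:2]\[C:4](C)=[O:3]` is an open chain.

Now we compare the two drawings. C1-O3 breaks. C1-C2 rises to a double bond. C4-C2 drops to a single bond. C4-O3 rises to a double bond, and that gives the carbonyl group at the end of the chain. The amino group ends up on the new carbon-carbon double bond.

What would one say from the drawings alone? A forecaster reasoned that the lone pair of the amino group would feed into the stretching bond at its own carbon. It thought that the same lone pair would build up conjugation with the chain as the ring opens. The forecaster argued that opening the small ring to a conjugated carbonyl compound should release much energy. It reasoned that the top of the path should therefore come with the ring bond stretched only a little, an early transition state. The forecaster judged that rings with oxygen should open with less effort than all-carbon ones, and that the amino group should ease the opening further. It expected the stretching and the twisting of the ring ends to go through a single transition state with no resting place on the way, a path in one stage.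

Now we walk the path. A word on conventions before any number: what follows is electronic energy at B3LYP-D3(BJ)/def2-SVP in the gas phase wherever nothing else is named, with each barrier counted from the minimum at the reactant end of the path. And for the bonds, charges are IAO charges and bond orders are Wiberg bond orders in the IAO basis.

The thing to watch is the bond between the amino-bearing carbon and the ring oxygen. On the way up, 27% into the stretch of the path in which the bonds change, the electronic energy at B3LYP-D3(BJ)/def2-SVP in the gas phase stands at 3.8 kcal/mol above the minimum at the reactant end of the path; C1-O3 is 1.81 Å long (bond order 0.56).

Where is the top? In the calculation, the transition state lies at 54% of the stretch of the path in which the bonds change. The climb to that point comes out as a barrier of 5.2 kcal/mol in electronic energy above the minimum at the reactant end of the path at B3LYP-D3(BJ)/def2-SVP in the gas phase. On the same geometries, the second method gives a barrier of 8.7 kcal/mol in electronic energy above the minimum at the reactant end of the path at ωB97M-V/def2-TZVP//B3LYP-D3(BJ)/def2-SVP in the gas phase.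

Past the top we keep our eyes on the same two atoms and ask how much bond remains between them. On the far side, 75% into the stretch of the path in which the bonds change, the electronic energy at B3LYP-D3(BJ)/def2-SVP in the gas phase stands at 4.4 kcal/mol above the minimum at the reactant end of the path; C1-O3 is 2.22 Å long (bond order 0.20).

That leaves the three things said in advance. On the height of the climb, the blind forecast of 18.0 kcal/mol for the barrier in electronic energy above the minimum at the reactant end of the path at B3LYP-D3(BJ)/def2-SVP in the gas phase lies 12.8 kcal/mol over the calculated value. The blind forecast that the transition state would be early does not hold: judged by how far the bond changes have come, the transition state is late. As to the course of the path, the forecast that the path would run in one stage holds: along the path the bonds change in one stage.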